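The ring of atoms in which the bonds change is read off the reaction as drawn, `COc1cccc(S[C:5]([O:3][CH2:1][CH:4]=[CH2:6])=[S:8])c1>>COc1cccc(S[C:5](=[O:3])[S:8][CH2:6][CH:4]=[CH2:1])c1`: S8, C5, O3, C1, C4 and C6, six atoms that stand in a chair at the saddle point. The step drawn here, read from left to right, is a concerted [3,3] rearrangement of an O-allylic thiono compound to the S-allylic thiolo compound. The reactant is a dithiocarbonate. Its thiocarbonyl carbon, C5, carries three heteroatoms: the thione sulfur S8 by a double bond, the oxygen O3 by a single bond, and a second sulfur, which links C5 to a phenyl ring with a methoxy group meta to that sulfur. O3 bears the allyl chain: C1 is the methylene carbon bound to O3, C4 is the methine carbon, and C6 is the terminal methylene carbon, joined to C4 by the double bond of the chain. S8 and C6 stand at the two ends of the open sequence S8, C5, O3, C1, C4, C6 and share no bond in the reactant. Between the two structures, S8-C6 forms and O3-C1 breaks. S8-C5 drops to a single bond, C5-O3 rises to a double bond, C4-C6 drops to a single bond and C1-C4 rises to a double bond. New in the product are a carbonyl group at C5 and an allyl chain on S8, attached through C6, with C1 as its terminal methylene carbon. The two barriers are taken from the reactant at its lowest located minimum; one level serves throughout, B3LYP-D3(BJ)/def2-SVP, for geometries and harmonic frequencies too; free energies are for an ideal gas at 1 atm, 298.15 K; in this class one molecule passes through the saddle point. To reach a free energy of activation the electronic barrier is corrected for zero-point energy, for thermal enthalpy and, through minus the temperature times its change, for entropy. This step has an electronic barrier of 25.9 kcal/mol; in free energy it stands at 25.7 kcal/mol: a correction of -0.2 kcal/mol. 236 of this class's steps give a median correction of -0.9 kcal/mol; their middle four fifths span -1.6 kcal/mol to -0.1 kcal/mol; the step told here lies inside that range. With only the electronic barrier of a further step in hand: take off 0.9 kcal/mol, keep 0.8 kcal/mol as margin; at least four of five counted steps lay inside. The rule's answer for this step is 25.0 kcal/mol, the calculated barrier 25.7 kcal/mol; they part by 0.7 kcal/mol: inside the margin.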